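Start with what sits at the reacting atoms of the step as drawn: `COC[C:8](c1ccoc1)=[O+:7][BH3-:1]>>COC[C@H:8](c1ccoc1)[O:7][BH2:1]`. As drawn, from left to right, this step is a hydride shift from boron to carbon in the Lewis adduct of a borane and a carbonyl compound. On the left, C8 is the carbonyl carbon of a ketone, and it carries two groups besides O7. One is a methoxymethyl chain, joined to C8 through a methylene carbon that leads on to an ether oxygen and a methyl group. The other is a furan ring, a five-membered ring of four carbons and one oxygen, joined to C8 through a ring carbon that has no bond to the ring oxygen. O7 is the carbonyl oxygen, double-bonded to C8 and singly bonded to B1, and it is drawn with a positive formal charge. B1 is drawn with a negative formal charge and bears three hydrogens, and H1 is the one that takes part in the step. The ether oxygen of the chain and the oxygen of the furan ring have no bond to boron in either structure.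

One molecule goes in and one molecule comes out. The H1-C8 bond forms and the B1-H1 bond breaks. C8-O7 drops to a single bond. B1 and O7 are joined by a single line on both sides of the arrow. The furan ring and the methoxymethyl chain keep all their bonds and stay on C8.

In the product the formal charges are gone. C8 now bears the former H1 as well, which gives it four different groups, and the drawing fixes one configuration at this new stereocentre. O7 now links C8 and B1 through two single bonds, and B1 bears two hydrogens.

B3LYP-D3(BJ)/def2-SVP, gas phase, for energies, geometries and harmonic frequencies alike; in this class one molecule passes through the saddle point, and both barriers count from the reactant at its lowest located minimum. Zero-point energy is what a molecule's vibrations keep at absolute zero; a barrier takes in its change from starting point to saddle point. In electronic energy 17.4 kcal/mol, with zero-point energy 16.7 kcal/mol: this reaction's correction comes to -0.7 kcal/mol. 177 reactions counted for the class: a median correction of -0.9 kcal/mol, four in five between -1.2 kcal/mol and -0.7 kcal/mol. For a further reaction of the class: its electronic barrier less 0.9 kcal/mol, margin 0.3 kcal/mol: enough in at least four of five counted reactions. What the median correction gives here, 16.5 kcal/mol, misses the computed 16.7 kcal/mol by 0.2 kcal/mol: inside the margin.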